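Which bonds have to be made and broken in the step `CO[B:4](OC)[CH2:8][CH:2]=[CH2:3].C[CH:9]=[O:6]>>CO[B:4](OC)[O:6][C@H:9](C)[CH2:3][CH:2]=[CH2:8]`, and what stands at the reacting atoms?

The step drawn here, read from left to right, is an allylboration of an aldehyde.

The bonds to be made are C3-C9 and B4-O6, and the bond to be broken is C8-B4. Two molecules stand on the left. One is dimethyl allylboronate, `[CH2:3]=[CH:2][CH2:8][B:4](OC)OC`: B4 carries two methoxy groups and an allyl chain, bound through its methylene carbon C8. C8 is joined to C2, and C2 is double-bonded to the terminal methylene carbon C3. The other is acetaldehyde, `C[CH:9]=[O:6]`: its carbonyl carbon C9 bears a methyl group and a hydrogen and is double-bonded to O6. One molecule stands on the right, the borate ester `[CH2:8]=[CH:2][CH2:3][C@@H:9](C)[O:6][B:4](OC)OC`. B4 passes from C8 to O6, and it carries three oxygen atoms on this side. O6-C9 drops to a single bond. C3-C2 drops to a single bond, and C2-C8 rises to a double bond. C8 is now the terminal methylene carbon of the alkene, and C3 is a methylene carbon between C2 and C9. C9 bears O6, C3, the methyl group and a hydrogen, four different substituents, and it is drawn as a stereocentre.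

Reaction energies are differences between the separate, relaxed molecules of the two sides; electronic energies in the gas phase are used throughout; both levels are run on one set of geometries, from B3LYP-D3(BJ)/def2-SVP. At B3LYP-D3(BJ)/def2-SVP this step's reaction energy is -45.9 kcal/mol; at ωB97M-V/def2-TZVP it is -44.0 kcal/mol; the shift is +1.9 kcal/mol. Among the 98 steps counted for this class, shifts run from +0.6 kcal/mol to +2.9 kcal/mol in eight cases of ten, with a median of +2.0 kcal/mol; among those counted, this step lies inside that span. On a further step of the class, the reaction energy at ωB97M-V/def2-TZVP is estimated as the one at B3LYP-D3(BJ)/def2-SVP plus 2.0 kcal/mol, give or take 1.4 kcal/mol (how far the span above reaches from its median); that margin is on the change of level alone. Applied to this step, the rule turns -45.9 kcal/mol into -43.9 kcal/mol (plus 2.0 kcal/mol); the calculation at ωB97M-V/def2-TZVP has -44.0 kcal/mol; 0.1 kcal/mol apart, inside the margin.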